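Two bonds to settle in `C[C:4]#[N+:9][CH-:7]/[C:6](C)=[C:3](/F)[CH3:8]>>C/[CH:4]=[N:9]/[CH:7]=[C:6](/C)[C:3](F)=[CH2:8]`: H8-C4 forms and H8-C8 breaks. The step drawn here, read from left to right, is a [1,6] shift of hydrogen from a methyl group, cis to the dipole on the far carbon of the vinyl group, to the nitrile carbon of a C-vinyl nitrile ylide, giving a 2-azatriene.

I read the left side. C4 is the nitrile carbon, with a methyl group on it, and N9 is its neighbour. N9 bears the positive charge and C7 the negative one. C7 is joined to C6, which carries a methyl group and is double-bonded to C3. C3 carries fluorine and the methyl carbon C8, and C8 holds H8.

Now the right side. The former nitrile carbon holds H8, and the formal charges are gone. C8-C3 rises to a double bond. C6-C7 rises to a double bond. C3-C6 drops to a single bond. C4-N9 drops to a double bond.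

The saddle point and the minima on both sides were optimised at B3LYP-D3(BJ)/def2-SVP. Every other level here is a single point on those structures. So my questions are plain. How high is the barrier at the geometry's own level? What do the other levels give? What does the reaction energy come to at each?

The setting, unless another is named: electronic energy, B3LYP-D3(BJ)/def2-SVP, the gas phase, with a barrier measured from the reactant at its lowest located minimum. I start at the geometry's own level. The passage of H8 from C8 to C4 faces a 13.1 kcal/mol barrier in electronic energy above the reactant at its lowest located minimum at B3LYP-D3(BJ)/def2-SVP in the gas phase. Now I keep the structures and change the basis set. That single point gives a 13.0 kcal/mol barrier in electronic energy above the reactant at its lowest located minimum at B3LYP-D3(BJ)/6-31G(d)//B3LYP-D3(BJ)/def2-SVP in the gas phase. Next I change both functional and basis set. The step then carries a 16.8 kcal/mol barrier in electronic energy above the reactant at its lowest located minimum at M06-2X/def2-TZVP//B3LYP-D3(BJ)/def2-SVP in the gas phase. I take one further functional with its own basis set. Here the step carries a 14.3 kcal/mol barrier in electronic energy above the reactant at its lowest located minimum at ωB97X-D/6-311+G(d,p)//B3LYP-D3(BJ)/def2-SVP in the gas phase.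

Now the reaction energies, in the same order of levels. From the left side to the right, the geometry's own level gives a -19.0 kcal/mol reaction energy in electronic energy between the reactant and the product, each at its lowest located minimum at B3LYP-D3(BJ)/def2-SVP in the gas phase. The change of basis set yields a -20.9 kcal/mol reaction energy in electronic energy between the reactant and the product, each at its lowest located minimum at B3LYP-D3(BJ)/6-31G(d)//B3LYP-D3(BJ)/def2-SVP in the gas phase. The next single point brings a -22.2 kcal/mol reaction energy in electronic energy between the reactant and the product, each at its lowest located minimum at M06-2X/def2-TZVP//B3LYP-D3(BJ)/def2-SVP in the gas phase. The last one brings a -21.6 kcal/mol reaction energy in electronic energy between the reactant and the product, each at its lowest located minimum at ωB97X-D/6-311+G(d,p)//B3LYP-D3(BJ)/def2-SVP in the gas phase.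

How far does each barrier lie from where I started? I keep the same order and begin with the change of basis set. With B3LYP-D3(BJ)/def2-SVP as the reference, B3LYP-D3(BJ)/6-31G(d)//B3LYP-D3(BJ)/def2-SVP moves the barrier, counted from the reactant at its lowest located minimum, by no more than 0.1 kcal/mol, in electronic energy in the gas phase: the two values count as about the same. Then the next level on my list. With B3LYP-D3(BJ)/def2-SVP as the reference, M06-2X/def2-TZVP//B3LYP-D3(BJ)/def2-SVP gives a barrier, counted from the reactant at its lowest located minimum, that is 3.7 kcal/mol higher, in electronic energy in the gas phase. And the last one. With B3LYP-D3(BJ)/def2-SVP as the reference, ωB97X-D/6-311+G(d,p)//B3LYP-D3(BJ)/def2-SVP gives a barrier, counted from the reactant at its lowest located minimum, that is 1.2 kcal/mol higher, in electronic energy in the gas phase.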